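The forecaster thought of cost the moment these structures went up, and it reasoned that what the drawing asks for would not come cheap. We write them on the board as `C=[CH:2][C@@H:6](C)[C@@H:1](C)[NH2:5]>>C/[CH:6]=[CH:1]\C.C=[CH:2][NH2:5]`. Let us read it slowly. The amino group stands on C1, the vinyl group stands on C6, and each of these two carbons also bears a methyl group. Across the arrow, N5-C2 forms, C6-C2 breaks, C1-N5 breaks, and C1-C6 rises to a double bond. No hydrogen moves anywhere: the amino group ends up on C2, and C1 and C6 leave as an alkene.

The forecaster reasoned that C1, N5, C2 and C6 would close a cyclic array of four atoms with poor orbital overlap. It expected a hard climb with no hydrogen transfer to help. It reasoned that the methyl groups would stabilize the developing alkene and any partial positive charge on C1, and it thought the nitrogen lone pair should ease the climb by donating into C2. The forecaster argued that the step should be endothermic because a sigma bond would be worth more than a pi bond. It expected C1-N5 to be clearly stretched at the saddle point. The forecaster reasoned that C6-C2 should stretch even further because carbon-carbon cleavage would trail the nitrogen migration, a mistaken inference, since a bond whose cleavage trails would be stretched less, not more. The forecaster judged that an endothermic step with both sigma bonds substantially broken should have a central transition state.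

Now we turn to the calculation. The saddle point carries a single imaginary frequency of 468i cm-1. C1-N5 makes up 88% of the stretching of the three forming and breaking bonds in the imaginary mode, and C6-C2 makes up 8% of the stretching of the three forming and breaking bonds in the imaginary mode. We begin with the carbon-carbon bond to the vinyl group, which has C6-C2 at 1.51 Å at the reactant end of the path and C6-C2 at 1.67 Å at the transition state. The forecast of 2.20 Å for C6-C2 was 0.53 Å too long. Over at the nitrogen's bond to C1 we find C1-N5 at 1.46 Å at the reactant end of the path and C1-N5 at 1.93 Å at the transition state. The forecast of 2.05 Å for C1-N5 was 0.12 Å too long, which counts as a hit. The third length belongs to the bond that the nitrogen makes to the vinyl carbon: N5-C2 at 1.52 Å, then N5-C2 at 1.39 Å at the product end of the path.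

How high is the pass? We fix our terms here: what follows is electronic energy at ωB97M-V/def2-TZVP on geometries from B3LYP-D3(BJ)/def2-SVP in the gas phase wherever nothing else is named, with each barrier counted from the minimum at the reactant end of the path. On the geometries optimised at B3LYP-D3(BJ)/def2-SVP, the saddle point's and those of the minima on both sides, the barrier in electronic energy above the minimum at the reactant end of the path in the gas phase comes to 76.0 kcal/mol at B3LYP-D3(BJ)/def2-SVP, 82.3 kcal/mol at M06-2X/def2-TZVP and 82.7 kcal/mol at ωB97M-V/def2-TZVP. The blind forecast of 58.0 kcal/mol for the barrier in electronic energy above the minimum at the reactant end of the path at ωB97M-V/def2-TZVP//B3LYP-D3(BJ)/def2-SVP in the gas phase was 24.7 kcal/mol too low. Across the whole step we have a 17.1 kcal/mol reaction energy in electronic energy between the minima at the two ends of the path at ωB97M-V/def2-TZVP//B3LYP-D3(BJ)/def2-SVP in the gas phase.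

What remains is the look of the saddle point, and for that we need one more definition. By bond order is meant the Wiberg bond order in the IAO basis, by charge the IAO charge, at B3LYP-D3(BJ)/def2-SVP. Reading the bonds one by one, we have N5-C2 with a bond order of 0.88 at the transition state, C6-C2 with a bond order of 0.77 and C1-N5 with a bond order of 0.52. The two carbons that leave as the alkene show C1-C6 with a bond order of 1.09. Along the path the bonds change in one stage, with a synchronicity of 0.74 at the transition state. Tracing the sequence, along the path C1-N5 lags behind N5-C2, and along the path C6-C2 lags behind C1-N5. As for progress, N5-C2 stands at 76% of its change in bond order at the transition state, and C6-C2 stands at 24% of its change in bond order. C1-N5 stands at 49% of its change in bond order, and on average the three forming and breaking bonds stand at 50% of their change in bond order. The blind forecast that the transition state would be central holds: the saddle point is central.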